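The bonds to be made and broken can be read from `CC(=O)O/[CH:6]=[CH:7]\[CH2:8][N:5]=[N+:3]=[N-:1]>>CC(=O)O[C@H:6]([CH:7]=[CH2:8])[N:1]=[N+:3]=[N-:5]`: N1-C6 forms and N5-C8 breaks. The step drawn here, read from left to right, is a [3,3]-sigmatropic shift of an allylic azide (Winstein rearrangement). The reactant is an enol acetate: C6 bears the acetoxy oxygen and one hydrogen and is joined by a double bond to C7, and the acetoxy oxygen and C8 stand cis across that double bond. C8 is a methylene carbon carrying the azide group through N5, with N3 as the central nitrogen and N1 as the terminal nitrogen, which bears the formal negative charge. In the product, C7-C6 drops to a single bond and C8-C7 rises to a double bond, and C8 is the methylene end of a vinyl group. C6 is a stereocentre, drawn as one enantiomer, and bears the acetoxy oxygen, one hydrogen, the vinyl group through C7 and the azide group through N1; N5 is now the terminal nitrogen and bears the formal negative charge. Gas phase, electronic energies, barriers from the reactant at its lowest located minimum; the geometries come from B3LYP-D3(BJ)/def2-SVP. 25.5 kcal/mol at B3LYP-D3(BJ)/def2-SVP, 27.3 kcal/mol at ωB97M-V/def2-TZVP: this step's barrier moves by +1.8 kcal/mol between the two. Computed alike, 141 steps of its class show a median move of +2.3 kcal/mol; between +1.5 kcal/mol and +3.1 kcal/mol fall eight of ten moves: this step lies inside that span. For a next step computed alike expect the barrier at ωB97M-V/def2-TZVP within 0.8 kcal/mol of its barrier at B3LYP-D3(BJ)/def2-SVP plus the class's median: the sum lay that near in eight of ten or more of the steps counted. If nothing is added, this step's barrier at B3LYP-D3(BJ)/def2-SVP is 1.8 kcal/mol off the one at ωB97M-V/def2-TZVP; the sum with the median, 27.8 kcal/mol, is 0.5 kcal/mol off, within the allowance. This step is one of the 141 steps counted.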